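`COCC[S:9]C.C1C[CH:3]([Br:7])C1`

I read the groups first. S9 carries a methyl group and a chain of two carbons that ends in a methoxy group. C3 is a ring carbon and carries Br7. That ring has four carbon atoms. The drawing comes next: `COCC[S:9]C.C1C[CH:3]([Br:7])C1>>COCC[S@@+:9](C)[CH:3]1CCC1.[Br-:7]`. On the right S9 has three carbon groups and a formal positive charge. Br7 stands alone there as an anion. I settle the bonds now: S9-C3 forms and C3-Br7 breaks. As drawn, from left to right, this step is a bimolecular alkylation of a sulfide by an alkyl halide to a sulfonium salt.

I want the expectations stated before any energy. The forecaster reasoned that the attack at C3 would come from the side opposite Br7. The forecaster reasoned that the small ring would resist the flattened arrangement needed at the saddle. It expected that resistance to push the barrier upward. The forecaster judged that a neutral sulfur nucleophile would be only moderately strong. The forecaster reasoned that the two bond changes would be coupled, so a single stage should carry the whole step. The forecaster argued that a weak neutral nucleophile would make charge separation costly. It expected the transition state to be late. The forecaster expected C3-Br7 to stretch ahead of S9-C3 along the path.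

Now I turn to the calculation. I fix the terms of the count: barriers are counted from the complex of the two partners; the geometries were optimised in that medium too; unless something else is named they are given in electronic energy, in a conductor-like polarizable continuum model of acetonitrile, at B3LYP-D3(BJ)/ma-def2-SVP (with p functions on hydrogen). One more term for the bonds: the bond orders are of Wiberg's kind, in the IAO basis.

I watch S9-C3 and C3-Br7 on the path: at 25% of the stretch of the path in which the bonds change the electronic energy at B3LYP-D3(BJ)/ma-def2-SVP (with p functions on hydrogen) in a conductor-like polarizable continuum model of acetonitrile is 15.4 kcal/mol above the complex of the two partners, with S9-C3 at 2.93 Å (bond order 0.09), C3-Br7 at 2.43 Å (0.65).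

Where does the transition state lie? The transition state comes at 49% of the stretch of the path in which the bonds change. On its position, the blind forecast that the transition state would be late does not hold: judged by how far the bond changes have come, the transition state is central.

I commit to a height for the saddle next: the calculation gives a barrier in electronic energy above the complex of the two partners at B3LYP-D3(BJ)/ma-def2-SVP (with p functions on hydrogen) in a conductor-like polarizable continuum model of acetonitrile that comes to 19.9 kcal/mol. Beside it stands a barrier in electronic energy above the complex of the two partners at ωB97M-V/def2-TZVP//B3LYP-D3(BJ)/ma-def2-SVP (with p functions on hydrogen) in a conductor-like polarizable continuum model of acetonitrile that comes to 25.8 kcal/mol. On the height, the blind forecast of 24.0 kcal/mol for the barrier in electronic energy above the complex of the two partners at B3LYP-D3(BJ)/ma-def2-SVP (with p functions on hydrogen) in a conductor-like polarizable continuum model of acetonitrile was 4.1 kcal/mol too high.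

The blind forecast that C3-Br7 would change before S9-C3 along the path has the numbers leaning for it: the bond orders put C3-Br7 ahead, though not by enough on every measure for a firm call. The shape of the path comes next: the forecast that the path would run in one stage holds: the path has a single stage.

I look at S9-C3 and C3-Br7 once more: at 99% of the stretch of the path in which the bonds change the electronic energy at B3LYP-D3(BJ)/ma-def2-SVP (with p functions on hydrogen) in a conductor-like polarizable continuum model of acetonitrile is 2.0 kcal/mol above the complex of the two partners, with S9-C3 at 2.02 Å (bond order 0.85), C3-Br7 at 3.21 Å (0.03).

At 99% of that stretch the path is not yet at its end: the energy there lies 10.2 kcal/mol above the minimum at the product end of the path. The calculation finds a reaction energy of -8.2 kcal/mol in electronic energy between the minima at the two ends of the path at B3LYP-D3(BJ)/ma-def2-SVP (with p functions on hydrogen) in a conductor-like polarizable continuum model of acetonitrile.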